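`COC(=O)c1ccc([CH2:9][CH2:7][O:1][CH:5]=[O:8])cc1>>COC(=O)c1ccc([CH:9]=[CH2:7])cc1.[O:1]=[CH:5][OH:8]`

`O=C(C(F)(F)F)[CH2:9][CH2:7][O:1][CH:5]=[O:8]>>[OH:8][CH:5]=[O:1].O=C(C(F)(F)F)[CH:9]=[CH2:7]`

Taken from left to right as drawn, the one reaction is an ester pyrolysis (syn elimination of an acid from a carboxylic or carbonic ester) and so is the other.

The group on C9 is the one change between the two drawings: a 4-(methoxycarbonyl)phenyl group in the 4-(methoxycarbonyl)phenyl member, a trifluoroacetyl group in the trifluoroacetyl member. On the left-hand side of each reaction stands one formate ester. Its chain runs from C9, which carries H9 and the varied group, through the methylene carbon C7 to O1. O1 is bonded to the formyl carbon C5, and O8 is the carbonyl oxygen on C5. On the right-hand side stand two molecules: formic acid and an alkene with C9 and C7 as its double-bonded carbons.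

The bond changes are the same in both members. H9-O8 is a new bond, and it makes the hydroxyl group of formic acid. H9-C9 breaks, and C7-O1 breaks. C9-C7 rises to a double bond, O1-C5 rises to a double bond, and C5-O8 drops to a single bond.

The varied group sits directly on C9, an atom whose bonds change, on both sides of each reaction. In the 4-(methoxycarbonyl)phenyl member, C9 is attached to a benzene ring, and the methyl ester stands at the ring position opposite C9. In the trifluoroacetyl member, C9 is attached to a ketone carbon, which bears the trifluoromethyl group.

Which member has the lower, that is the more negative, reaction energy is said only for differences above 1.0 kcal/mol; the four numbers rest on the structures optimised at B3LYP-D3(BJ)/def2-SVP, on which the harmonic frequencies are computed at the same level; one definition serves both members: right-hand side less left-hand side, taken between the separate, relaxed molecules of the two sides; the reaction energies compared come from the single level B3LYP-D3(BJ)/def2-SVP, for the gas phase; a molecule's zero-point-corrected energy takes in, beside the electronic energy, the energy that its harmonic vibrations keep at absolute zero.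

Taken in electronic energy, the reaction energy is 17.5 kcal/mol in the 4-(methoxycarbonyl)phenyl member's case and 18.6 kcal/mol in the trifluoroacetyl member's: the 4-(methoxycarbonyl)phenyl member is lower in reaction energy by 1.1 kcal/mol.

In the zero-point-corrected energy the reaction energy of the 4-(methoxycarbonyl)phenyl member is 14.2 kcal/mol and that of the trifluoroacetyl member 15.6 kcal/mol; the difference comes to 1.4 kcal/mol, and the lower value belongs to the 4-(methoxycarbonyl)phenyl member.

The trifluoroacetyl member's reaction energy less the 4-(methoxycarbonyl)phenyl member's equals the energy of an exchange on paper, in which the trifluoroacetyl member's reaction runs forwards and the 4-(methoxycarbonyl)phenyl member's backwards.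

Between electronic energy and the zero-point-corrected energy the shifts in reaction energy are -3.3 kcal/mol for the 4-(methoxycarbonyl)phenyl member, -3.0 kcal/mol for the trifluoroacetyl member; that takes the difference from +1.1 kcal/mol to +1.4 kcal/mol: a change of 0.3 kcal/mol.

Within the class (156 counted pairs from 168 reactions), a reaction energy shifts by 3.0 kcal/mol in the median, a difference by 0.2 kcal/mol (sizes only); eight in ten differences change by 0.4 kcal/mol at most; for the 87 pairs that can be ranked in electronic energy, the ranking in the zero-point-corrected energy is the same in 84, reversed in none and too close to call in 3; this pair was itself counted.

If a further pair from the class is to be judged, no correction is applied: the difference in electronic energy is taken over in the zero-point-corrected energy, and eight times out of ten that misses by 0.4 kcal/mol or less; the ranking is kept in 84 of 87 ranked pairs; one reaction energy alone shifts by 3.0 kcal/mol in the median, at least double the 0.2 kcal/mol of a difference; the 0.4 kcal/mol reflects how the differences scatter, not how accurate the harmonic treatment is.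

For this pair the rule is off by 0.3 kcal/mol, a miss within the 0.4 kcal/mol that covers eight pairs in ten; in electronic energy as in the zero-point-corrected energy, the lower reaction energy belongs to the 4-(methoxycarbonyl)phenyl member.

How often such an estimate holds was counted on some computed cases of the class; for further cases it may hold less often.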